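Let us put up what the forecaster sees on the board and start from its first thought: `Clc1ccc([C:7]#[N+:2][S-:4])cc1.C1CC1[C:8]#[CH:6]>>Clc1ccc(-[c:7]2[n:2][s:4][cH:6][c:8]2C2CC2)cc1`. The forecaster thought at once that the carbon end would make the stronger and shorter of the new bonds. It reasoned that the large, soft, diffuse sulfur would stay at a longer reach when the barrier is crossed.

The step drawn here, read from left to right, is a 1,3-dipolar cycloaddition of a nitrile sulfide to an alkyne. Let us name the players: partner A is `[S-:4][N+:2]#[C:7]c1ccc(Cl)cc1`, which bears N2, S4 and C7, and partner B is `[CH:6]#[C:8]C1CC1`, which bears C6 and C8. Now we read the drawing slowly. In partner A the atoms S4, N2 and C7 form a chain, and C7 carries the chlorophenyl ring. In partner B the cyclopropyl ring sits on C8, while C6 carries the hydrogen of the alkyne. The bonds C7-C8 and S4-C6 are the two that must form. On the right of the arrow stands a five-membered ring with nitrogen and sulfur side by side.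

Next comes the height of the barrier. The forecaster reasoned that the chlorophenyl group would conjugate with the dipole and make it somewhat less reactive. It judged that the cyclopropyl group would act as a mild donor. The forecaster argued that joining the two substituted carbons would push the barrier upward. It also thought that the small gap to the alkyne would keep that barrier in check.

The forecaster then turned to the position of the saddle point. It expected a strongly exothermic step because two sigma bonds and a new ring would form while each partner would give up only one pi bond. The forecaster concluded that the transition state should come early, with both partners still largely intact. It guessed one figure for the barrier and one distance for each forming bond.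

Now we go to the calculation, and we take the questions in turn: how high, how long, how far along. One convention comes up on the board for all that lies ahead: barriers are counted from the separated molecules; unless something else is named they are given in electronic energy, in the gas phase, at ωB97M-V/def2-TZVP//B3LYP-D3(BJ)/def2-SVP. Let us line up the levels for the climb: the barrier in electronic energy above the separated molecules in the gas phase, always with the saddle point and the minima on both sides as optimised at B3LYP-D3(BJ)/def2-SVP, comes to 8.6 kcal/mol at B3LYP-D3(BJ)/def2-SVP, 10.9 kcal/mol at B3LYP-D3(BJ)/def2-TZVP, 9.8 kcal/mol at PBE0-D3(BJ)/def2-TZVP, 11.5 kcal/mol at ωB97X-D/def2-SVP and 11.9 kcal/mol at ωB97M-V/def2-TZVP. The blind forecast of 14.5 kcal/mol for the barrier in electronic energy above the separated molecules at ωB97M-V/def2-TZVP//B3LYP-D3(BJ)/def2-SVP in the gas phase was 2.6 kcal/mol too high. For the overall step, the calculation has a reaction energy in electronic energy between the separate, relaxed molecules of the two sides at ωB97M-V/def2-TZVP//B3LYP-D3(BJ)/def2-SVP in the gas phase that comes to -85.7 kcal/mol.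

We go on to the geometry at the saddle point. The optimised structure has a C7-C8 distance of 2.33 Å at the transition state. The forecast of 2.25 Å for C7-C8 was 0.08 Å too short, which counts as a hit. We move across the ring to the sulfur, where the same structure has an S4-C6 distance of 2.65 Å. The forecast of 2.48 Å for S4-C6 was 0.17 Å too short. For scale, the finished ring has a C7-C8 distance of 1.45 Å at the product end of the path and an S4-C6 distance of 1.72 Å.

What does it cost to bring the partners into that shape? Here the electronic distortion energy of partner A at B3LYP-D3(BJ)/def2-SVP in the gas phase, 14.9 kcal/mol, is larger than that of partner B, 9.2 kcal/mol. Set beside those two costs stands an electronic interaction energy of -15.6 kcal/mol between the two distorted partners at the transition state at B3LYP-D3(BJ)/def2-SVP in the gas phase.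

How far along are the bonds, then? Let us define our terms: charges are IAO charges and bond orders are Wiberg bond orders in the IAO basis, at B3LYP-D3(BJ)/def2-SVP. The saddle point carries a bond order of 0.23 for C7-C8 at the transition state and a bond order of 0.26 for S4-C6. The two bonds of the partners that we watch on the board stand at a bond order of 2.16 for C7-N2 and a bond order of 2.57 for C8-C6. Turning to progress, C7-C8 has covered 19% of the way to its product bond order, and S4-C6 has covered 21% of the way to its product bond order. On average the two forming bonds stand at 20% of their change in bond order. The blind forecast that the transition state would be early holds: the transition state is early.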